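In `CC(C)(C)[C@@H:4]1[CH2:8][C:2](=O)[O:5]1>>CC(C)(C)[CH:4]=[CH2:8].O=[C:2]=[O:5]` four bonds have to change: C8-C2 breaks, C4-O5 breaks, C8-C4 rises to a double bond and O5-C2 rises to a double bond. No atoms that stand apart in the reactant end up bonded to each other. The reactant, `CC(C)(C)[C@@H:4]1[CH2:8][C:2](=O)[O:5]1`, is a beta-lactone: a four-membered ring of C4, C8, C2 and O5. C2 is the carbonyl carbon, and its exocyclic oxygen lies outside the ring. O5 is the ring oxygen, bonded to both C2 and C4. C8 is a methylene carbon between C4 and C2. C4 carries one hydrogen and the tert-butyl group, and it is the stereocentre of the molecule.

All four ring bonds are therefore involved. The two that are cut share no atom, and the two that remain each end up as double bonds, so the ring separates into two fragments. C4 and C8 stay joined and become the alkene `[CH2:8]=[CH:4]C(C)(C)C`. C2 and O5 stay joined, with the exocyclic oxygen still on C2, and become carbon dioxide, `O=C=O`. The hydrogens on C4 and C8 stay where they are, and the tert-butyl group stays on C4 with its own bonds untouched, so no hydrogen has to move. One neutral molecule gives two neutral molecules, and no species carries a formal charge as drawn. The stereocentre at C4 has no counterpart in either product, where C4 is an alkene carbon. What the structures leave open is the height of the barrier to this fragmentation, and that is a question for the calculation.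

No structure was relaxed in a solvent: each number there rests on single points at the gas-phase geometries and is set against the gas phase; energies are electronic, at B3LYP-D3(BJ)/def2-SVP, the barrier counted from the minimum at the reactant end of the path; 0.5 kcal/mol or less counts as about the same. In the calculation the step has a barrier of 36.3 kcal/mol in the gas phase. For acetonitrile, the conductor-like model lowers the barrier by 2.9 kcal/mol; SMD lowers it by 2.5 kcal/mol. For toluene, the conductor-like model lowers the barrier by 1.5 kcal/mol; SMD lowers it by 1.1 kcal/mol. Of the two solvents in the conductor-like model, acetonitrile gives the lower barrier, by 1.4 kcal/mol. By charge is meant the IAO charge. The labelled atoms are the carbonyl carbon C2, the ring oxygen O5 and the ring carbons C4 and C8, and at them C8-C2 breaks, C4-O5 breaks, C8-C4 rises to a double bond and O5-C2 rises to a double bond. Signs aside, the labelled atoms bear 0.27 e more charge at the transition state than at the reactant end of the path. Take the 2,962 steps computed alike whose labelled atoms bear over 0.10 e more charge, signs aside, at the transition state: in every 100 of them acetonitrile in the conductor-like model lowers the barrier in 71, leaves it about the same in 20 and raises it in 9; this step is among the 71 with the lower barrier; in SMD acetonitrile lowers this step's barrier.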